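Take the structures as drawn: `c1cc(S[C:4]([O:5][CH2:7][CH:2]=[CH2:8])=[S:6])ccn1>>c1cc(S[C:4](=[O:5])[S:6][CH2:8][CH:2]=[CH2:7])ccn1`. C4 carries three heteroatoms: O5, S6 and the sulfur that links it to the pyridine ring. O5 bears the allyl group at its methylene end C7, and the double bond of that group joins C2 and C8. In the product, C8 sits on S6, and O5 is the doubly bonded partner of C4.

Reading across the arrow, S6-C8 forms and O5-C7 breaks in the same step. C4-O5 rises to a double bond and S6-C4 drops to a single bond; C7-C2 rises to a double bond and C2-C8 drops to a single bond. As drawn, from left to right, this step is a concerted [3,3] rearrangement of an O-allylic thiono compound to the S-allylic thiolo compound. The calculation places the reacting atoms in a ring of six atoms at the saddle point, a chair.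

How high does that saddle point stand above the reactant, and can one number describe it? Read every energy as electronic energy at ωB97M-V/def2-TZVP on geometries from B3LYP-D3(BJ)/def2-SVP in the gas phase unless the sentence names something else, and every barrier as measured from the reactant at its lowest located minimum. On that footing the step has a barrier of 29.4 kcal/mol at ωB97M-V/def2-TZVP//B3LYP-D3(BJ)/def2-SVP in the gas phase, in electronic energy, above the reactant at its lowest located minimum.

What becomes of this number when the kind of energy is exchanged? Zero-point energy is the first addition, and the climb comes out as a barrier of 28.1 kcal/mol at ωB97M-V/def2-TZVP//B3LYP-D3(BJ)/def2-SVP in the gas phase, in electronic energy with zero-point energy, above the reactant at its lowest located minimum. The enthalpy of activation is the difference in enthalpy between the transition state and the reactant, that is, the difference in electronic energy with zero-point energy and thermal energy added. That quantity comes out as a barrier of 27.8 kcal/mol at ωB97M-V/def2-TZVP//B3LYP-D3(BJ)/def2-SVP in the gas phase, in enthalpy, above the reactant at its lowest located minimum.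

Free energy is the next kind, and the step stands at a barrier of 29.0 kcal/mol at ωB97M-V/def2-TZVP//B3LYP-D3(BJ)/def2-SVP in the gas phase, in free energy (harmonic, 1 atm), above the reactant at its lowest located minimum. What do the low modes contribute? Their separate treatment brings a barrier of 28.6 kcal/mol at ωB97M-V/def2-TZVP//B3LYP-D3(BJ)/def2-SVP in the gas phase, in free energy (low modes after Grimme, 1 atm), above the reactant at its lowest located minimum. The standard state remains to be exchanged. For the harmonic treatment the calculation shows a barrier of 29.0 kcal/mol at ωB97M-V/def2-TZVP//B3LYP-D3(BJ)/def2-SVP in the gas phase, in free energy (harmonic, 1 M), above the reactant at its lowest located minimum. With the low modes treated apart, the step carries a barrier of 28.6 kcal/mol at ωB97M-V/def2-TZVP//B3LYP-D3(BJ)/def2-SVP in the gas phase, in free energy (low modes after Grimme, 1 M), above the reactant at its lowest located minimum.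

Does the choice of level leave the electronic barrier alone? The structures stay fixed from here on, and only the energy is evaluated anew. Side by side, one set of structures, the saddle point and the minima on both sides as optimised at B3LYP-D3(BJ)/def2-SVP, gives a barrier in electronic energy above the reactant at its lowest located minimum in the gas phase of 24.4 kcal/mol at B3LYP-D3(BJ)/def2-SVP, 22.7 kcal/mol at B3LYP-D3(BJ)/6-31G(d), 27.6 kcal/mol at PBE0-D3(BJ)/def2-SVP, 26.3 kcal/mol at PBE0-D3(BJ)/def2-TZVP and 29.4 kcal/mol at ωB97M-V/def2-TZVP. Within the first functional, from B3LYP-D3(BJ)/def2-SVP to B3LYP-D3(BJ)/6-31G(d)//B3LYP-D3(BJ)/def2-SVP the barrier, counted from the reactant at its lowest located minimum, falls by 1.7 kcal/mol; both barriers are in electronic energy in the gas phase. A change of functional comes next: from B3LYP-D3(BJ)/def2-SVP to PBE0-D3(BJ)/def2-SVP//B3LYP-D3(BJ)/def2-SVP the barrier, counted from the reactant at its lowest located minimum, rises by 3.2 kcal/mol; both barriers are in electronic energy in the gas phase. For the remaining pairing, from B3LYP-D3(BJ)/def2-SVP to PBE0-D3(BJ)/def2-TZVP//B3LYP-D3(BJ)/def2-SVP the barrier, counted from the reactant at its lowest located minimum, rises by 1.9 kcal/mol; both barriers are in electronic energy in the gas phase.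

Where does the step lead, once past the saddle point? The step has a reaction energy of -18.8 kcal/mol at B3LYP-D3(BJ)/def2-SVP in the gas phase, in electronic energy, between the minima at the two ends of the path. The product lies at a reaction energy of -20.1 kcal/mol at ωB97M-V/def2-TZVP//B3LYP-D3(BJ)/def2-SVP in the gas phase, in electronic energy, between the minima at the two ends of the path.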